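`CC(=O)[C@@H:4]1[CH:6]=[CH:2][CH2:1][N:5]=[N:8]1>>CC(=O)/[CH:4]=[CH:6]/[CH:2]=[CH2:1].[N:5]#[N:8]`

`C[C@H:4]1[CH:6]=[CH:2][CH2:1][N:5]=[N:8]1>>C/[CH:4]=[CH:6]/[CH:2]=[CH2:1].[N:5]#[N:8]`

Read from left to right, both reactions drawn here are of one class: each is a retro-Diels-Alder loss of dinitrogen from a 3,6-dihydropyridazine to a diene.

The single change between the two structures is the group on C4: the acetyl member carries an acetyl group there, the methyl member a methyl group. Everything else in the two drawings is the same. Each reactant is a six-membered ring of C4, C6, C2, C1, N5 and N8, with a double bond between C6 and C2 and another between N5 and N8; C1 is a methylene carbon, and C4 bears one hydrogen beside its group. In both reactions the ring opens by breaking C4-N8 and C1-N5, and no bond forms between atoms that were apart. C4-C6 and C2-C1 each rise to a double bond, C6-C2 drops to a single bond, and N5-N8 rises to a triple bond. C4, where the group sits, is thus an atom that loses a bond. The products are dinitrogen and an open-chain diene, with C1 at its methylene end and C4 with its group at the other.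

A barrier means, for both members, the height above the reactant at its lowest located minimum; two barriers that lie 1.0 kcal/mol or less apart count as too close to call; no structure is optimised anew for the other kind of energy: geometries and harmonic frequencies are those of B3LYP-D3(BJ)/def2-SVP; all barriers here come from one level, B3LYP-D3(BJ)/def2-SVP, in the gas phase; a free energy here means 298.15 K and an ideal gas at 1 atm for every molecule.

The acetyl member comes to a barrier of 6.6 kcal/mol in electronic energy, the methyl member to one of 8.4 kcal/mol, a gap of 1.8 kcal/mol with the acetyl member as the lower.

The barriers in free energy are 5.5 kcal/mol for the acetyl member and 6.5 kcal/mol for the methyl member; the gap, 1.0 kcal/mol, is too close to call.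

Going from electronic energy to free energy, the barrier of the acetyl member moves by -1.1 kcal/mol, that of the methyl member by -1.9 kcal/mol; with its sign, as the methyl member's barrier less the acetyl member's, the gap reads +1.8 kcal/mol and then +1.0 kcal/mol: a move of 0.8 kcal/mol.

Over 315 counted pairs, made of 253 reactions of this class, 1.8 kcal/mol is the median size of a barrier's move and 0.4 kcal/mol that of a gap's; eight of ten gaps move by 0.7 kcal/mol or less; the order that is called in electronic energy, in 144 pairs, stands in free energy in 120, is turned round in none and is too close to call in 24; the count takes in this pair too.

Turning to a further pair of the class, what the gap is in electronic energy serves as the estimate in free energy, and eight of ten stay within 0.7 kcal/mol of that; a single barrier is another matter: its median move, 1.8 kcal/mol, is at least twice the gap's, 0.4 kcal/mol; these numbers leave aside how near the harmonic treatment comes to the truth.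

This pair's own move of the gap, 0.8 kcal/mol, lies beyond the 0.7 kcal/mol that covers eight cases of ten; the order of the two is called in electronic energy and too close to call in free energy.

How often such an estimate holds was counted on some computed cases of the class; for further cases it may hold less often.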